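`CC[B:8](CC)[CH2:4][C:3](C1OCCO1)=[O:2]`

Two ethyl groups and the methylene carbon C4 sit on boron B8 in the reactant, and C4 is also bonded to the carbonyl carbon C3; drawn with labels, the reaction is `CC[B:8](CC)[CH2:4][C:3](C1OCCO1)=[O:2]>>CC[B:8](CC)[O:2][C:3](C1OCCO1)=[CH2:4]`. The step drawn here, read from left to right, is a 1,3-shift of boron from carbon to oxygen in an alpha-boryl ketone. The reactant `CC[B:8](CC)[CH2:4][C:3](=[O:2])C1OCCO1` is a ketone: C3 bears the double bond to O2, the methylene carbon C4 and the ring carbon of a five-membered dioxolane ring, a carbon that stands between the two ring oxygens. B8 has three carbon neighbours, the two ethyl carbons and C4, and no oxygen neighbour. C4 carries two hydrogens, and O2 is bonded to C3 alone. In the step the bond B8-O2 forms and the bond B8-C4 breaks. C3-O2 drops to a single bond, and C4-C3 rises to a double bond. In the product `[CH2:4]=[C:3]([O:2][B:8](CC)CC)C1OCCO1`, O2 bridges B8 and C3, and C4 is a methylene end of the new double bond to C3. Both barriers are electronic energies in the gas phase, counted from the reactant at its lowest located minimum, on geometries from B3LYP-D3(BJ)/def2-SVP. From B3LYP/def2-SVP to B3LYP-D3(BJ)/def2-SVP this step's barrier goes from 12.1 kcal/mol to 15.7 kcal/mol: by +3.6 kcal/mol. The median move among 88 steps of its class computed alike is +0.9 kcal/mol; eight of ten moves range from 0.0 kcal/mol to +2.4 kcal/mol: this step lies over the upper end of that span. The median move of the class, +0.9 kcal/mol, falls short of the allowance in size, so the allowance weighs more; take what B3LYP/def2-SVP gives for the barrier of a next step computed alike, add the class's median, and the result estimates the B3LYP-D3(BJ)/def2-SVP barrier within an allowance of 1.5 kcal/mol: no fewer than eight of ten counted steps lay within the allowance. With no median added, this step's two barriers, 12.1 kcal/mol and 15.7 kcal/mol, are 3.6 kcal/mol apart; the median puts the sum at 13.0 kcal/mol, a distance of 2.7 kcal/mol: outside the allowance. The 88 steps counted include this step.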